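Which number is the barrier for this ring losing carbon dioxide, when one saddle point seems to carry several?

Start with the drawing, `C[C@@:5]1(c2cccnc2)[CH2:1][C:3](=O)[O:2]1`. C5 bears a methyl group and a pyridyl ring, and it is also bonded to C1 and O2. C1 is a plain methylene, and C3 is the carbonyl carbon, bonded to O2. The drawn molecule has a four-membered ring. In this step C1-C3 and C5-O2 break. C1-C5 rises to a double bond, and O2-C3 rises to a double bond as well. What comes out is the alkene `C=C(C)c1cccnc1` and carbon dioxide, `O=C=O`.

The forecaster reasoned that the two ring bonds would break in one motion but out of perfect step. It expected partial positive charge on C5. It expected the methyl group and the pyridyl ring to spread that charge and lower the barrier. It reasoned that the ring nitrogen would blunt this somewhat. The forecaster reasoned that opening the four-membered ring and forming carbon dioxide should release energy, and it thought that the lost single bonds would offset part of that. The forecaster concluded that the step should release energy overall.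

One saddle point can carry several correct numbers, and each depends on the choices behind it. We begin from one convention: barriers are counted from the reactant at its lowest located minimum; unless something else is named they are given in electronic energy, in the gas phase, at ωB97M-V/def2-TZVP//B3LYP-D3(BJ)/def2-SVP. On that count the calculation arrives at a barrier of 37.6 kcal/mol in electronic energy above the reactant at its lowest located minimum at ωB97M-V/def2-TZVP//B3LYP-D3(BJ)/def2-SVP in the gas phase. The blind forecast of 33.0 kcal/mol for the barrier in electronic energy above the reactant at its lowest located minimum at ωB97M-V/def2-TZVP//B3LYP-D3(BJ)/def2-SVP in the gas phase lies 4.6 kcal/mol under the calculated value. For the far side of the step, the calculation has a -7.3 kcal/mol reaction energy in electronic energy between the separate, relaxed molecules of the two sides at ωB97M-V/def2-TZVP//B3LYP-D3(BJ)/def2-SVP in the gas phase. The blind forecast of -17.0 kcal/mol for the reaction energy in electronic energy between the separate, relaxed molecules of the two sides at ωB97M-V/def2-TZVP//B3LYP-D3(BJ)/def2-SVP in the gas phase lies 9.7 kcal/mol under the calculated value.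

Now the starting point. A barrier needs a zero, and there are two on offer here: the one used so far, and the minimum that the path itself reaches on the reactant side. That second zero gives a barrier of 37.5 kcal/mol in electronic energy above the minimum at the reactant end of the path at ωB97M-V/def2-TZVP//B3LYP-D3(BJ)/def2-SVP in the gas phase.

Then comes the method, with the structures left untouched. With the saddle point and the minima on both sides kept as optimised at B3LYP-D3(BJ)/def2-SVP, the barrier in electronic energy above the reactant at its lowest located minimum in the gas phase comes to 31.4 kcal/mol at B3LYP-D3(BJ)/def2-SVP, 30.6 kcal/mol at B3LYP-D3(BJ)/6-31G(d), 37.6 kcal/mol at M06-2X/6-311+G(d,p), 36.2 kcal/mol at ωB97X-D/def2-TZVP and 37.6 kcal/mol at ωB97M-V/def2-TZVP. Each of three levels can also be set against the level of the geometry itself, one at a time. To begin, going from B3LYP-D3(BJ)/def2-SVP to B3LYP-D3(BJ)/6-31G(d)//B3LYP-D3(BJ)/def2-SVP, in electronic energy in the gas phase, moves the barrier, counted from the reactant at its lowest located minimum, by 0.7 kcal/mol, which counts as about the same. Next, going from B3LYP-D3(BJ)/def2-SVP to M06-2X/6-311+G(d,p)//B3LYP-D3(BJ)/def2-SVP, in electronic energy in the gas phase, raises the barrier, counted from the reactant at its lowest located minimum, by 6.2 kcal/mol. Finally, going from B3LYP-D3(BJ)/def2-SVP to ωB97X-D/def2-TZVP//B3LYP-D3(BJ)/def2-SVP, in electronic energy in the gas phase, raises the barrier, counted from the reactant at its lowest located minimum, by 4.8 kcal/mol.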